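`C[NH:9]/[C:4](N)=[N:3]\[CH:6]=O`

Read off the drawing, C4 carries an amino group and the methylamino nitrogen N9, and N3, doubly bonded to C4, carries the formyl carbon C6 in `C[NH:9]/[C:4](N)=[N:3]\[CH:6]=O>>C[NH:9][CH:6]=O.N[C:4]#[N:3]`. The steps classed with this one are steps that start from one molecule, taken from a public data set and computed anew; they share one pattern of bonds with it: a carbon-nitrogen bond forms, two carbon-nitrogen bonds break and a carbon-nitrogen double bond becomes a triple bond. For the class it counts which bonds change and which of them share an atom, nothing else in the molecule; no member has more than 9 non-hydrogen atoms. The reactant is a guanidine: C4 holds three nitrogens, namely N3, N9 and that of the amino group. N9 bears a methyl group and one hydrogen, and N3 bears no hydrogen. C6 bears one hydrogen and a doubly bonded oxygen, and its remaining bond goes to N3. The chain from N9 to C6 runs through C4 and N3. The single reactant molecule gives two molecules. N9-C6 forms, joining the methylamino nitrogen to the formyl carbon. In the same step C6-N3 breaks and N9-C4 breaks, and C4-N3 rises to a triple bond. At the saddle point the reacting atoms N9, C4, N3 and C6 form a ring of four atoms. One product is a formamide with the formyl group on N9, beside its methyl group and hydrogen. The other is cyanamide, in which C4 bears the amino group and N3 stands as a terminal nitrogen. Both barriers are electronic energies in the gas phase, counted from the minimum at the reactant end of the path, on geometries from B3LYP-D3(BJ)/def2-SVP. The barrier of this step: 75.8 kcal/mol at B3LYP/def2-SVP; 75.0 kcal/mol at B3LYP-D3(BJ)/def2-SVP; the move, -0.8 kcal/mol. Over 36 steps of the class, computed alike, that change has a median of -0.8 kcal/mol; its middle eight tenths run from -1.7 kcal/mol to -0.1 kcal/mol: this step lies inside that span. The class moves by -0.8 kcal/mol in the median, by less than its allowance; on a single step the median may help or not; for a next step computed alike expect the barrier at B3LYP-D3(BJ)/def2-SVP within 0.9 kcal/mol of its barrier at B3LYP/def2-SVP plus the class's median: in the class itself that held for eight of ten or more of the steps. With nothing added this step's barriers at B3LYP/def2-SVP and at B3LYP-D3(BJ)/def2-SVP lie 0.8 kcal/mol apart; adding the median gives 75.0 kcal/mol and leaves 0.0 kcal/mol: within the allowance. The 36 steps counted include this step.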